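Consider the fragmentation `[H]/N=[C:5](\C)[CH2:4][CH2:1][O:7]O>>[CH2:1]=[CH2:4].[H]/N=[C:5](\C)[O:7]O`, in which a hydroperoxide chain gives ethene and an imidic peroxy compound. How high is the barrier above the reactant, and where does the transition state stand between the two sides? The answer is wanted in the following convention. Bond orders (Wiberg, IAO basis) and IAO charges are ours, at B3LYP-D3(BJ)/def2-SVP on the geometries of the RGD1 data set. The saddle point and the energies are that set's own: electronic energies at B3LYP-D3/TZVP in the gas phase, each side as the set optimised it, each molecule on its own. The set assigned the saddle point to this reaction with a trained classifier, and it reports no path followed from it at a DFT level.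

In the reactant `[H]/N=[C:5](\C)[CH2:4][CH2:1][O:7]O`, the imine carbon C5 bears a methyl group and the methylene C4; C4 is bonded to C1, and C1 bears the peroxide oxygen O7. In the products, `[CH2:1]=[CH2:4]` holds C1 and C4 alone, while in `[H]/N=[C:5](\C)[O:7]O` the oxygen O7 sits on C5. Reading the two sides against each other, C5-O7 forms, C4-C5 breaks and C1-O7 breaks, and C1-C4 rises to a double bond. The four atoms C5, C4, C1 and O7 are thus the reacting atoms, and at the transition state they form a ring of four atoms.

What distances does this ring have? The optimised saddle point shows 1.62 Å for C5-O7 and 1.92 Å for C4-C5 and 1.91 Å for C1-O7 at the transition state. How much bonding remains in the two breaking bonds? In the computed bond orders, the bond order of C1-O7 at the transition state, 0.40, is smaller than that of C4-C5, 0.51. The new bond has a bond order of 0.67 for C5-O7 at the transition state, and the ethene unit shows a bond order of 1.32 for C1-C4. How far have the changes come overall? Measured by bond order, the three forming and breaking bonds have made 56% of their change in bond order on average. On the position of the transition state: the saddle point is central.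

How high is the climb? The calculation finds a barrier of 70.7 kcal/mol above the reactant. What does the step cost between its two sides? The products stand at an 11.6 kcal/mol reaction energy. For the back reaction there is a 59.0 kcal/mol reverse barrier above the separate products.

The answer: a barrier of 70.7 kcal/mol above the reactant at B3LYP-D3/TZVP; a central transition state.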